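Which bonds change in `O=[C:8]1[CH2:3][C@@H:2](c2cccc(Cl)c2)[O:5]1>>O=[C:8]=[O:5].Clc1cccc([CH:2]=[CH2:3])c1`, and what sits at the reacting atoms?

The step drawn here, read from left to right, is a loss of carbon dioxide from a beta-lactone ([2+2] cycloreversion to an alkene).

Start with the groups on the reactant, `O=[C:8]1[CH2:3][C@@H:2](c2cccc(Cl)c2)[O:5]1`. C2 carries one hydrogen and a phenyl ring with a chlorine at its meta position, and it is the one stereocentre as drawn. C3 next to it is a methylene carbon with two hydrogens. C8 is a carbonyl carbon, double-bonded to an oxygen outside the ring. O5 is the ring oxygen, bonded to both C8 and C2. These four atoms, C2, C3, C8 and O5, make up a four-membered ring.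

Two bonds break: C3-C8 and C2-O5. Each is a ring bond, and the two lie opposite each other. O5-C8 rises to a double bond, which gives `O=[C:8]=[O:5]`, built from C8, O5 and the carbonyl oxygen. C3-C2 rises to a double bond as well, which gives `[CH2:3]=[CH:2]c1cccc(Cl)c1`, where C2 bears the chlorinated phenyl ring and C3 is a methylene end.

Each barrier stands above the reactant at its lowest located minimum; every structure stays as optimised in the gas phase; a solvent model changes the energy alone; one level serves throughout, B3LYP-D3(BJ)/def2-SVP, and the energies are electronic.

This step has a barrier of 33.1 kcal/mol in the gas phase and one of 30.2 kcal/mol in a conductor-like polarizable continuum model of toluene: the change of medium shifts the barrier by -2.9 kcal/mol.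

In the class as counted, 172 steps, eight of ten shifts lie from -3.5 kcal/mol to -0.3 kcal/mol, around a median of -2.1 kcal/mol; this step, itself counted, lies within that span.

As for a further step of this class, the class's rule gives that step's barrier in the conductor-like model of toluene as the one in the gas phase less 2.1 kcal/mol, in most cases within 1.8 kcal/mol, the farthest that the span runs from its median; what the margin covers is the shift's spread among the counted steps, not a model's error; more than half of the median shift is margin here (1.8 kcal/mol of 2.1 kcal/mol): the direction carries to a further step, the size much less so.

For the step at hand, 33.1 kcal/mol less 2.1 kcal/mol gives 31.0 kcal/mol; the barrier computed in the conductor-like model of toluene is 30.2 kcal/mol, so that 0.8 kcal/mol lies between the two, inside the margin; the barrier in the gas phase, left as it is, lies 2.9 kcal/mol from the value computed in the conductor-like model of toluene.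

How often such an estimate holds was counted on some computed cases of the class; for further cases it may hold less often.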